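The bonds to make and the bonds to rework can be read off the drawing: `[cH:3]1[cH:9][n:11][n:7][cH:2][n:4]1.C1CC1[CH:8]=[CH2:6]>>C1CC1[C@@H:8]1[C@H:9]2[CH:3]=[N:4][C@H:2]([N:7]=[N:11]2)[CH2:6]1`. As drawn, from left to right, this step is a Diels-Alder reaction of an azine with an alkene.

C9-C8 is one new bond and C2-C6 is the other. No atom leaves its partner on the way to the product side; every other change is a change of bond type. The left-hand molecule is a triazine, a six-membered ring of three carbons and three nitrogens in the order C3, C9, N11, N7, C2, N4, with one hydrogen on each carbon. The right-hand molecule is vinylcyclopropane, a cyclopropane ring carrying a two-carbon alkene. C8 is the alkene carbon that holds the cyclopropane ring and one hydrogen, and C6 is the methylene end. C9 and C2 stand opposite each other in the triazine ring. C9 takes up C8, and C2 takes up C6. In the ring, C9-N11 drops to a single bond, N7-C2 drops to a single bond, C3-C9 drops to a single bond and C2-N4 drops to a single bond. N11-N7 rises to a double bond. C3-N4 rises to a double bond. C8-C6 drops to a single bond. The product is a bicyclic molecule with C9 and C2 as its bridgeheads. Three bridges of two atoms link them: C3 with N4, N7 with N11, and C8 with C6.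

The geometries come from B3LYP-D3(BJ)/def2-SVP and stay the same at both levels; each reaction energy is taken between the separate, relaxed molecules of the two sides; the comparison is of electronic energies in the gas phase. For this step the calculation gives a reaction energy of -16.4 kcal/mol at M06-2X/def2-TZVP and of -19.2 kcal/mol at ωB97M-V/def2-TZVP, a shift of -2.8 kcal/mol. For this class (586 counted steps), the median shift is -3.1 kcal/mol, with eight of ten between -3.7 kcal/mol and -2.6 kcal/mol; among those counted, this step lies inside that span. Given a further step of the class, the class's rule gives that step's reaction energy at ωB97M-V/def2-TZVP as the one at M06-2X/def2-TZVP less 3.1 kcal/mol, with a margin of 0.6 kcal/mol, that span's farthest reach from its median; such a margin covers the move from one level to the other and says nothing of the error left at the second. Worked on this step, -16.4 kcal/mol less 3.1 kcal/mol makes -19.5 kcal/mol; at ωB97M-V/def2-TZVP the calculation gives -19.2 kcal/mol; the two values lie 0.3 kcal/mol apart, inside the margin.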